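Read the groups off the drawing: in `CC(C)(C)[N:3]=[N+:2]=[N-:6].C[C:1]#[C:9]Br>>CC(C)(C)[n:3]1[n:2][n:6][c:9](Br)[c:1]1C`, a tert-butyl group sits on N3, a methyl group on C1 and a bromine on C9. The step drawn here, read from left to right, is a 1,3-dipolar cycloaddition of an azide to an alkyne.

The azide, `CC(C)(C)[N:3]=[N+:2]=[N-:6]`, is a chain of three nitrogens. N3 carries the tert-butyl group through a carbon that bears three methyl groups and no hydrogen. N2, the middle nitrogen, is drawn with a formal plus charge and has no substituent. N6, the outer end of the chain, is drawn with a formal minus charge and has no substituent either. The links N3-N2 and N2-N6 are both drawn as double bonds.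

The alkyne, `C[C:1]#[C:9]Br`, has C1 and C9 joined by a triple bond. Neither of these two carbons holds a hydrogen, and each has one substituent: the methyl group on C1, the bromine on C9. Neither reactant contains a ring, and neither has an overall charge.

Two bonds form in this step. N3-C1 forms between the nitrogen with the tert-butyl group and the carbon with the methyl group. N6-C9 forms between the unsubstituted end of the azide and the carbon with the bromine. No atom leaves, and no bond is drawn as breaking.

What is new in `C[c:1]1[c:9](Br)[n:6][n:2][n:3]1C(C)(C)C` is a ring of five atoms, three nitrogens and two carbons, closed by those two bonds. N3 keeps its tert-butyl group beside C1 with its methyl group, and C9 keeps its bromine beside N6. The product is drawn with no formal charge.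

Both barriers are electronic energies in the gas phase, counted from the separated molecules, on geometries from B3LYP-D3(BJ)/def2-SVP. This step's barrier is 26.0 kcal/mol at M06-2X/def2-TZVP and 22.8 kcal/mol at ωB97M-V/def2-TZVP: it moves by -3.2 kcal/mol. Eight of ten of the 131 steps of its class computed alike show a move between -3.2 kcal/mol and -2.3 kcal/mol, with a median of -2.7 kcal/mol: this step lies at the lower edge of that span. In eight of ten or more of these steps the class's median, added to the barrier at M06-2X/def2-TZVP, gave the barrier at ωB97M-V/def2-TZVP to within 0.5 kcal/mol: on a next step of the class computed alike allow for that much. For this step the sum is 23.3 kcal/mol and the barrier at ωB97M-V/def2-TZVP 22.8 kcal/mol: 0.5 kcal/mol apart, within the allowance; with nothing added the two barriers lie 3.2 kcal/mol apart; this step is itself among the 131 steps counted.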